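In `[CH:8]#[N+:4][CH2-:9].C[Si](C)(C)OC[C:3]#[CH:7]>>C[Si](C)(C)OC[C:3]1=[CH:7][CH:8]=[N:4][CH2:9]1`, C3 carries a methylene group bonded to the oxygen of a trimethylsilyl ether, C7 and C8 each carry one hydrogen, and C9 is a methylene carbon. The step drawn here, read from left to right, is a 1,3-dipolar cycloaddition of a nitrile ylide to an alkyne. The ylide `[CH:8]#[N+:4][CH2-:9]` is a chain of three heavy atoms: C8 is triply bonded to N4, which bears the formal positive charge, and N4 is joined to C9, which bears the formal negative charge. The alkyne `[CH:7]#[C:3]CO[Si](C)(C)C` is terminal, with C7 at the end of its triple bond and C3 as the substituted alkyne carbon. Two bonds form: C8-C7 joins the hydrogen-bearing end of the ylide to the terminal alkyne carbon, and C9-C3 joins the methylene end of the ylide to the substituted alkyne carbon. C7-C3, a triple bond in the alkyne, is a double bond in the product, and the carbon-nitrogen triple bond of the ylide is likewise a double bond there. The neutral product `C[Si](C)(C)OC[C:3]1=[CH:7][CH:8]=[N:4][CH2:9]1` has a new five-membered ring of C3, C7, C8, N4 and C9, with the silyl ether side chain on C3. The geometries come from B3LYP-D3(BJ)/def2-SVP; the barriers, electronic energies in the gas phase, count from the separated molecules. -0.3 kcal/mol: by so much this step's barrier moves from M06-2X/def2-TZVP, 7.9 kcal/mol, to ωB97M-V/def2-TZVP, 7.6 kcal/mol. That move has a median of -0.4 kcal/mol in its class (143 steps computed alike) and runs from -0.7 kcal/mol to 0.0 kcal/mol in eight of ten: this step lies inside that span. In the median the class hardly moves, by -0.4 kcal/mol: what matters is the allowance; for a next step computed alike expect the barrier at ωB97M-V/def2-TZVP within 0.4 kcal/mol of its barrier at M06-2X/def2-TZVP plus the class's median: it held in eight of ten or more of these steps. If nothing is added, this step's barrier at M06-2X/def2-TZVP is 0.3 kcal/mol off the one at ωB97M-V/def2-TZVP; adding the median gives 7.5 kcal/mol and leaves 0.1 kcal/mol: within the allowance. The 143 steps counted include this step.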